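`C/[N:6]=[CH:7]/[C:5](C)=[C:2]=N`

The bonds to be made and changed in this step are N6-C2, C5-C2, C5-C7 and C7-N6: `C/[N:6]=[CH:7]/[C:5](C)=[C:2]=N>>[H]/N=[C:2]1\[N:6](C)[CH:7]=[C:5]1C`. By its class are meant the steps of two public data sets, computed anew, that share its pattern of bonds formed, broken and changed in order between the same elements.

What is the reactant? It is an open chain with no ring. The chain runs from a methyl group through N6, C7 and C5 to C2 and ends at a terminal nitrogen. N6 is doubly bonded to C7, C7 is singly bonded to C5, and C5 is doubly bonded to C2. C2 is also doubly bonded to the terminal nitrogen, and so it stands between two double bonds.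

What sits at the reacting atoms? N6 carries a methyl group, C7 carries one hydrogen, and C5 carries a methyl group. C2 carries no substituent: its two neighbours are C5 and the terminal nitrogen, which bears one hydrogen.

Which atoms have to meet? N6 and C2 are the two ends of the four-atom stretch N6, C7, C5, C2. N6-C2 forms, so a ring closes. In the calculation, the reacting atoms at the saddle point form a ring of four atoms.

What happens to the other three bonds? C5-C2 drops to a single bond. C5-C7 rises to a double bond. C7-N6 drops to a single bond. The bond from C2 to the terminal nitrogen stays double, and every hydrogen stays on its atom.

What is new in the product? It holds a ring of four atoms. N6 now bears three single bonds, and C2 holds the nitrogen with its hydrogen outside the ring by a double bond.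

Gas phase, electronic energies, barriers from the minimum at the reactant end of the path; the geometries come from B3LYP-D3(BJ)/def2-SVP.

From B3LYP/def2-SVP to B3LYP-D3(BJ)/def2-SVP this step's barrier goes from 25.2 kcal/mol to 25.0 kcal/mol: by -0.2 kcal/mol. Eight of ten of the 261 steps of its class computed alike show a move between -0.7 kcal/mol and +0.4 kcal/mol, with a median of -0.1 kcal/mol: this step lies inside that span. Between B3LYP/def2-SVP and B3LYP-D3(BJ)/def2-SVP the class's median move is small, -0.1 kcal/mol: on a next step of this class computed alike it is the allowance that counts: 0.6 kcal/mol around the barrier at B3LYP/def2-SVP with the median added, as in eight of ten or more of these steps. For this step the sum is 25.1 kcal/mol and the barrier at B3LYP-D3(BJ)/def2-SVP 25.0 kcal/mol: 0.1 kcal/mol apart, within the allowance; without the median added the miss is 0.2 kcal/mol; this step is one of the 261 steps counted.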